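Student: How can I put a number on the barrier of this ring closure before anything is computed for it?

Tutor: Begin with the bonds, read straight off the drawings. The reactant `C[c:7]1[cH:6][c:5](O)[n:9][nH:1]1` is a ring of five atoms in which N1 and N9 are neighbours, C7 carries a methyl group and C5 a hydroxyl group. The product `C[C:7]12[N:9]([C:5](O)=[CH:6]1)[NH:1]2` holds the same atoms in two fused rings. One new bond does that: C7-N9 forms, across the ring, between two atoms that were both already joined to N1. With N1 they close a ring of three atoms, and this small ring is also the smallest ring through C7 and N9 at the transition state. In the product, C5-C6 is drawn as a double bond, while C7 has only single bonds to its four neighbours. Nothing breaks as drawn. Which other reactions change the same bonds in the same way?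

The class is defined by the bonds that form and change their bond order (C7-N9 forms, and C7-C6 and N1-C7 and C5-C6 and C5-N9 change their bond order), by one reactant molecule and by the RGD1 data set, computed anew at B3LYP-D3(BJ)/def2-SVP; nothing else is shared by rule. The numbers of the class are counted over the 43 reactions of this class from the RGD1 data set that we have computed anew, each with a path of our own that joins its two ends.

With that set of reactions at hand, take geometry before energy. How far apart are the two atoms of the new bond when the saddle point is reached? Over the set one finds a median C7-N9 length of 1.88 Å at the transition states of the class and a 90th-percentile C7-N9 length of 1.91 Å. The median can be carried over to our molecule as a forecast of its geometry, and then checked: the class card's estimate of 1.88 Å for C7-N9 at the transition state, made without this reaction, came out 0.01 Å too short. The optimised saddle point of this reaction itself has a C7-N9 distance of 1.89 Å at the transition state. As for its place along the path, the transition state is early.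

Now to your real question, the height of the climb. A word on the convention comes before the numbers: energies are given in electronic energy at ωB97M-V/def2-TZVP//B3LYP-D3(BJ)/def2-SVP in the gas phase, unless something else is named, and a barrier is counted from the minimum at the reactant end of the path. The anchor is the middle value of the set, a median barrier of the class of 95.5 kcal/mol in electronic energy above the minimum at the reactant end of the path. Toward the upper end of the spread stands a 90th-percentile barrier of the class of 104.3 kcal/mol. Remember what a median is: a value that describes the set. It is a place to start from, and it is not this reaction's barrier.

How good is it as a forecast for one molecule? For ours, the class card's estimate of 95.5 kcal/mol for the barrier in electronic energy above the minimum at the reactant end of the path at ωB97M-V/def2-TZVP//B3LYP-D3(BJ)/def2-SVP in the gas phase, made without this reaction, came out 0.2 kcal/mol too high. One case is one case, so ask also how the same procedure does when it is tried on the rest of the set. That test yields a mean absolute error of 6.6 kcal/mol for the card's own estimate of the barrier in electronic energy (the median of the other members), each member left out in turn. Counted another way, for 23% of the members the left-out estimate lies within two kcal/mol of the calculated barrier.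

And where does the path end? The set has a median reaction energy of the class of 72.7 kcal/mol in electronic energy. For the bicyclic product of our molecule the calculation finds a reaction energy of 73.9 kcal/mol in electronic energy between the minima at the two ends of the path at ωB97M-V/def2-TZVP//B3LYP-D3(BJ)/def2-SVP in the gas phase. The climb itself, the quantity you asked about, comes out for this reaction as a barrier of 95.3 kcal/mol in electronic energy above the minimum at the reactant end of the path at ωB97M-V/def2-TZVP//B3LYP-D3(BJ)/def2-SVP in the gas phase.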